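`CC(C)(C)[C:1](=[O:8])[Si:2](C)(C)C`

Which bonds change among C1, O8 and Si2 in this step, and what barrier belongs to it?

In `CC(C)(C)[C:1](=[O:8])[Si:2](C)(C)C>>CC(C)(C)[C:1][O:8][Si:2](C)(C)C`, the left-hand molecule has a tert-butyl group and the silicon atom Si2 on its carbonyl carbon C1. The step drawn here, read from left to right, is a 1,2-shift of silicon from carbon to oxygen in an acylsilane.

Si2 carries three methyl groups beside its bond to C1, which gives it four neighbours. O8 is a terminal oxygen in the left-hand molecule, with a double bond to C1 as its sole connection. Neither molecule bears a formal charge. Between these labelled atoms, the Si2-O8 bond forms and the Si2-C1 bond breaks, as Si2 passes from C1 to O8. The C1-O8 bond drops to a single bond. In the right-hand molecule O8 bridges C1 and Si2, with a single bond to each. C1 there is bonded to the tert-butyl group and to O8 alone, and it has no hydrogen; this two-coordinate, uncharged carbon is a carbene centre as drawn.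

One level serves throughout, B3LYP-D3(BJ)/def2-SVP, and the energies are electronic; every barrier is taken from the reactant at its lowest located minimum; a solvent model enters by single points alone, on the geometries optimised in the gas phase. In the gas phase this step's barrier is 36.6 kcal/mol; in a conductor-like polarizable continuum model of acetonitrile it is 38.2 kcal/mol, and the shift is +1.6 kcal/mol. Among the steps counted for the class, 105 in all, the median shift of the barrier is +1.0 kcal/mol; eight of ten lie between +0.2 kcal/mol and +1.7 kcal/mol; this step, itself counted, lies within that span. As for a further step of this class, the class's rule gives that step's barrier in the conductor-like model of acetonitrile as the one in the gas phase plus 1.0 kcal/mol, in most cases within 0.8 kcal/mol, the span's greatest distance from the median; the margin is on the shift alone, not on how true the continuum model is; more than half of the median shift is margin here (0.8 kcal/mol of 1.0 kcal/mol): the direction carries to a further step, the size much less so. This step's barrier by the rule is 36.6 kcal/mol plus 1.0 kcal/mol, which is 37.6 kcal/mol, and the calculation in the conductor-like model of acetonitrile has 38.2 kcal/mol; the two lie 0.6 kcal/mol apart, inside the margin; the barrier in the gas phase, left as it is, lies 1.6 kcal/mol from the value computed in the conductor-like model of acetonitrile.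

How often such an estimate holds was counted on some computed cases of the class; for further cases it may hold less often.

This step's gas-phase barrier is better taken from ωB97M-V/def2-TZVP, which on the same geometries gives 29.2 kcal/mol.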